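The bonds to be made and broken carry their atom labels in the reaction as drawn: `c1cc([CH:7]=[CH2:4])cs1.C[C:10](=[O:2])[O:3][OH:1]>>c1cc([C@@H:7]2[CH2:4][O:1]2)cs1.C[C:10]([OH:2])=[O:3]`. The step drawn here, read from left to right, is an epoxidation of an alkene by a peracid (the Prilezhaev reaction).

Three bonds form in this step: C4-O1, C7-O1 and H1-O2. Two bonds break: O1-H1 and O1-O3. Three bonds change order as drawn: C4-C7 drops to a single bond, C10-O2 drops to a single bond, and O3-C10 rises to a double bond.

The alkene, `c1cc([CH:7]=[CH2:4])cs1`, is a thiophene with a vinyl group on one ring carbon. That ring has five atoms, four carbons and one sulfur, and the carbon bearing the vinyl group stands one ring atom removed from the sulfur. C7 is the inner alkene carbon: it holds one hydrogen and is bonded to the thiophene ring. C4 is the terminal alkene carbon and holds two hydrogens.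

The peracid, `C[C:10](=[O:2])[O:3][OH:1]`, is peracetic acid. C10 carries a methyl group, is doubly bonded to O2 and singly bonded to O3. O3 is joined to O1, and O1 bears H1. O1 is the oxygen that passes to the alkene carbons, and H1 is the hydrogen that passes to O2 of the same molecule.

New on the alkene side is a three-membered ring of C4, C7 and O1, an epoxide attached through C7 to the thiophene. C7 now bears O1, C4, the thiophene ring and one hydrogen, and is drawn with a defined configuration. C4 now bears O1, C7 and two hydrogens. New on the peracid side is acetic acid, with the former H1 on O2 and with O3 as its carbonyl oxygen.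

On geometries from B3LYP-D3(BJ)/def2-SVP throughout: electronic energies in the gas phase, with barriers from the separated molecules. Between B3LYP/def2-SVP and B3LYP-D3(BJ)/def2-SVP this step's barrier moves by -4.1 kcal/mol: from 15.9 kcal/mol to 11.8 kcal/mol. That move has a median of -4.3 kcal/mol in its class (149 steps computed alike) and runs from -5.4 kcal/mol to -3.5 kcal/mol in eight of ten: this step lies inside that span. In eight of ten or more of these steps the class's median, added to the barrier at B3LYP/def2-SVP, gave the barrier at B3LYP-D3(BJ)/def2-SVP to within 1.1 kcal/mol: on a next step of the class computed alike allow for that much. Tried on this step: 11.6 kcal/mol expected, 11.8 kcal/mol found at B3LYP-D3(BJ)/def2-SVP: off by 0.2 kcal/mol, inside the allowance.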